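For the step `C[C:2]([CH3:6])=[C:4](F)[CH:3]=[O:1]>>C[C:2](=[CH2:6])/[C:4](F)=[CH:3]\[OH:1]`, which bonds change, and how is its barrier corrected?

H6-O1 has to form and H6-C6 has to break. The step drawn here, read from left to right, is a [1,5] sigmatropic shift of hydrogen from a methyl group, cis to the carbonyl group, to the oxygen of an enone or enal, giving a dienol. The reactant is an enal: the aldehyde carbon C3 carries O1 and one hydrogen and is bonded to C4, which bears a fluorine atom and is double-bonded to C2. C2 bears two methyl groups, and the carbon of one of them, C6, holds H6 in the reactant. In the same step, C6-C2 rises to a double bond and C4-C3 rises to a double bond, while C2-C4 drops to a single bond and C3-O1 drops to a single bond. The product is a dienol: O1 now bears the former H6 as a hydroxyl group, C6 is a methylene end, and O1 and C2 stand cis across C4-C3.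

In the steps of this class one molecule passes through the saddle point; either barrier is a height above the reactant at its lowest located minimum; energies, harmonic frequencies and geometries are from B3LYP-D3(BJ)/def2-SVP, the gas ideal, 1 atm, 298.15 K. To the electronic barrier are added the changes in zero-point energy and thermal enthalpy and the entropy term, which is minus the temperature times the change in entropy. This step's barrier goes from 31.0 kcal/mol in electronic energy to 29.2 kcal/mol in free energy: by -1.8 kcal/mol. Counted over 225 of the class's steps, the correction has a median of -1.6 kcal/mol; the middle four fifths reach from -2.0 kcal/mol to -1.2 kcal/mol; the step told here lies inside that range. Expect a further step's barrier in free energy to be its electronic barrier less 1.6 kcal/mol, with a margin of 0.4 kcal/mol, as in at least four of five counted steps of the class. For this step the median correction gives 29.4 kcal/mol, the computed barrier 29.2 kcal/mol: a gap of 0.2 kcal/mol, inside the margin.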